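`COC(=O)[C@@H]1[C@@H]([N+](=O)[O-])[C@H:8]2[CH:7]=[CH:9][C@@H:3]1[C:4](=O)[O:5]2`

Look at two bonds, C3-C4 and C8-O5, in this reaction: `COC(=O)[C@@H]1[C@@H]([N+](=O)[O-])[C@H:8]2[CH:7]=[CH:9][C@@H:3]1[C:4](=O)[O:5]2>>O=[C:4]=[O:5].COC(=O)[C@@H]1[C@@H]([N+](=O)[O-])[CH:8]=[CH:7][CH:9]=[CH:3]1`. As drawn, from left to right, this step is a retro-Diels-Alder loss of carbon dioxide from the bicyclic adduct of a 2-pyrone and an alkene.

What is the reactant? It is a bridged bicyclic lactone. Its six-membered carbocycle holds one carbon-carbon double bond, and a bridge of a carbonyl carbon and a ring oxygen spans the carbocycle from one side to the other. Where does that bridge attach? C3 holds the carbonyl carbon C4, and C8 holds the ring oxygen O5. What has to be broken? C3-C4 breaks and C8-O5 breaks, both of them single bonds. What has to be made? No pair of atoms that stands apart in the reactant is joined in the products, and the new bonds are double bonds between atoms already bonded. C3-C9 rises to a double bond, C7-C8 rises to a double bond, and C9-C7 drops to a single bond. O5-C4 also rises to a double bond.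

What sits at the reacting atoms? C3, C8, C7 and C9 each carry one hydrogen, and C4 carries its carbonyl oxygen besides O5. The carbocycle neighbour of C3 outside the alkene unit carries the methyl ester group, and the corresponding neighbour of C8 carries the nitro group.

And the two products? C4 departs with O5 and its carbonyl oxygen as carbon dioxide, a molecule with two carbon-oxygen double bonds. The other product is a cyclohexadiene, and you find its methyl ester and nitro groups on the two adjacent ring carbons outside the diene unit.

The comparison is of electronic energies in the gas phase; one set of geometries, optimised at B3LYP-D3(BJ)/def2-SVP, serves both levels; reaction energies are differences between the separate, relaxed molecules of the two sides. This step's reaction energy reads -11.4 kcal/mol at B3LYP/def2-SVP and -4.9 kcal/mol at B3LYP-D3(BJ)/def2-SVP: a shift of +6.5 kcal/mol. Among the 384 steps counted for this class, the same change of level shifts the reaction energy by +6.2 kcal/mol in the median, by +5.5 kcal/mol to +7.2 kcal/mol in eight of ten; this step, one of those counted, lies inside that span. With a further step of this class in hand, add 6.2 kcal/mol to the value at B3LYP/def2-SVP, and the result estimates that step's reaction energy at B3LYP-D3(BJ)/def2-SVP; 1.0 kcal/mol is the margin (how far that span reaches from its median); that margin is on the change of level alone. Worked on this step, -11.4 kcal/mol plus 6.2 kcal/mol makes -5.2 kcal/mol, against -4.9 kcal/mol at B3LYP-D3(BJ)/def2-SVP; the two values lie 0.3 kcal/mol apart, inside the margin.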